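Two bonds are at stake in `c1(F)c(F)c(c(cc1)NC(=O)N1CC[N:8](CCC1)Cc1nccn1C)F.[CH3:6][Br:4]>>Cn1ccnc1C[N@+:8]1([CH3:6])CCCN(C(=O)Nc2ccc(F)c(F)c2F)CC1.[Br-:4]`: N8-C6 forms and C6-Br4 breaks. The step is a substitution of halide by a tertiary amine. The substrate holds a seven-membered ring with two nitrogen atoms, one of which bears a urea group carrying a trifluorophenyl ring. The other, N8, bears a methylene group linked to a methylated imidazole ring, and in the reactant it has three bonds to carbon. In the product N8 has four bonds to carbon and a formal positive charge, and Br4 is a separate bromide ion. C6 is the carbon of the bromomethane, bonded to Br4 in the reactant and to N8 in the product.

How high is the barrier of this step? One saddle point can be quoted as several numbers, all of them correct. Which kind of energy stands behind a given number, and where does the count begin? Behind both energies and geometries stands OrbMol v2 (a neural network potential). In this discussion barriers start from the separate molecules, in gas-phase electronic energy, unless noted. On that convention the step has a barrier that comes to 24.4 kcal/mol in electronic energy above the separated molecules. The barrier comes from one initial conformer.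

The bare electronic energy is only the first kind to consider, and the next one here is free energy. In the treatment of low modes after Grimme, the entropy of each vibration lies between that of a harmonic oscillator and that of a free rotor, the softer the vibration the closer to the rotor, while zero-point energy and enthalpy stay harmonic. Free energy treated in this manner gives the step a barrier that comes to 38.2 kcal/mol in free energy (low modes treated after Grimme, 1 atm and 298 K) above the separate molecules. Put as a shift, free energy in place of electronic energy lifts the barrier counted from the isolated molecules by 13.8 kcal/mol.

Where else can the count begin? The calculation assigns the same saddle point a barrier that comes to 31.7 kcal/mol in electronic energy above the complex of both partners. Between the two zeros, from the complex of the two partners the electronic barrier is 7.3 kcal/mol higher than from the separated molecules. In free energy the same saddle point has a barrier that comes to 33.0 kcal/mol in free energy above the complex of the two partners. The potential was built to copy ωB97M-V/def2-TZVPD.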